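I start with the ring of six atoms in which the bonds change, and I read it off the reaction: `c1coc(/[CH:8]=[CH:7]/[CH:1]=[CH2:2])c1.COC(=O)[CH:5]=[CH2:6]>>COC(=O)[C@@H:5]1[C@H:8](c2ccco2)[CH:7]=[CH:1][CH2:2][CH2:6]1`. The step drawn here, read from left to right, is a Diels-Alder reaction. The ring runs C2, C1, C7, C8, C5, C6. Two bonds form: C2-C6 and C8-C5. C2 is a methylene end of the one partner, and C6 is a methylene end of the other. C8 carries the furan ring and C5 carries the ester group. C2-C1 drops to a single bond. C7-C8 drops to a single bond. C6-C5 drops to a single bond. C1-C7 rises to a double bond. The transition state is endo, with the ester carbonyl group s-cis to the reacting C6-C5 double bond.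

Now the open questions. How high is this barrier? Does one number answer that? Which kind of energy do I count in, and from which zero?

I fix the setting, unless another is named: electronic energy, ωB97M-V/def2-TZVP//B3LYP-D3(BJ)/def2-SVP, the gas phase, with a barrier measured from the separated molecules. On that footing the step has a barrier that comes to 15.5 kcal/mol in electronic energy above the separated molecules at ωB97M-V/def2-TZVP//B3LYP-D3(BJ)/def2-SVP in the gas phase.

I go on to the next kind of energy. Zero-point energy enters, and I write down a barrier that comes to 17.3 kcal/mol in electronic energy with zero-point energy above the separated molecules at ωB97M-V/def2-TZVP//B3LYP-D3(BJ)/def2-SVP in the gas phase. For enthalpy, I note a barrier that comes to 16.5 kcal/mol in enthalpy above the separated molecules at ωB97M-V/def2-TZVP//B3LYP-D3(BJ)/def2-SVP in the gas phase. Free energy comes next, and the calculation arrives at a barrier that comes to 31.0 kcal/mol in free energy (harmonic, 1 atm) above the separated molecules at ωB97M-V/def2-TZVP//B3LYP-D3(BJ)/def2-SVP in the gas phase.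

What about the soft vibrations? The treatment of low modes after Grimme places each vibration's entropy between that of a harmonic oscillator and that of a free rotor, nearer the rotor the softer the vibration, while zero-point energy and enthalpy stay harmonic. With it I have a barrier that comes to 31.8 kcal/mol in free energy (low modes after Grimme, 1 atm) above the separated molecules at ωB97M-V/def2-TZVP//B3LYP-D3(BJ)/def2-SVP in the gas phase.

I switch the standard state. The harmonic treatment now yields a barrier that comes to 29.2 kcal/mol in free energy (harmonic, 1 M) above the separated molecules at ωB97M-V/def2-TZVP//B3LYP-D3(BJ)/def2-SVP in the gas phase. The Grimme treatment yields a barrier that comes to 29.9 kcal/mol in free energy (low modes after Grimme, 1 M) above the separated molecules at ωB97M-V/def2-TZVP//B3LYP-D3(BJ)/def2-SVP in the gas phase.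

From where do I count? Until now every barrier has started at the separated molecules. The two partners also form a complex, and that gives me a zero of its own. From this complex I get a barrier that comes to 16.9 kcal/mol in electronic energy above the complex of the two partners at ωB97M-V/def2-TZVP//B3LYP-D3(BJ)/def2-SVP in the gas phase. In free energy I get a barrier that comes to 21.2 kcal/mol in free energy (harmonic, 1 M) above the complex of the two partners at ωB97M-V/def2-TZVP//B3LYP-D3(BJ)/def2-SVP in the gas phase.

How far apart do the two zeros lie? Counted from the complex of the two partners the barrier in electronic energy at B3LYP-D3(BJ)/def2-SVP in the gas phase is 3.7 kcal/mol higher than counted from the separated molecules. Keep basis-set superposition in mind: with a double-zeta basis, partners that sit close use each other's basis functions, so the complex and the saddle point both come out a few kcal/mol too low relative to the separated molecules.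

Where does the step lead? The path has a -29.7 kcal/mol reaction energy in electronic energy between the minima at the two ends of the path at B3LYP-D3(BJ)/def2-SVP in the gas phase. It also has a -35.6 kcal/mol reaction energy in electronic energy between the minima at the two ends of the path at ωB97M-V/def2-TZVP//B3LYP-D3(BJ)/def2-SVP in the gas phase.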